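Look at what is drawn in `CC(C)C[C@H:6]1[CH:5]=[CH:7][CH2:2]1`. You have a ring of four carbons with one double bond and one side chain, an isobutyl group. Where does that chain sit? It sits on C6, which carries one hydrogen besides. C6 has two ring neighbours: C5, one end of the double bond, and C2, a methylene carbon. C7, the other end of the double bond, is bonded to C2.

What has to happen when this ring opens? C6-C2 breaks. C6-C5 rises to a double bond, C7-C2 rises to a double bond, and C5-C7 drops to a single bond. A chain of four carbons with two double bonds stands where the ring stood, and the isobutyl group hangs on its C6 end.

Is there more than one way to get there? Yes, there are two, and both make the very same four changes. They go by the geometry of the double bond between C6 and C5. The Z-alkene path runs `CC(C)C[C@H:6]1[CH:5]=[CH:7][CH2:2]1>>CC(C)C/[CH:6]=[CH:5]\[CH:7]=[CH2:2]` and ends in `C=C/C=C\CC(C)C`. The E-alkene path runs `CC(C)C[C@H:6]1[CH:5]=[CH:7][CH2:2]1>>CC(C)C/[CH:6]=[CH:5]/[CH:7]=[CH2:2]` and ends in `C=C/C=C/CC(C)C`.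

What should you expect from the structures alone? The forecaster pictured a twist of the two ring ends that would send the isobutyl group outward on the way to the E-alkene and inward on the way to the Z-alkene. The forecaster reasoned that an alkyl group would have only a small electronic say in the direction of that twist. The forecaster argued that the inward swing would bring the branched chain close to C2 and, mistakenly, to the hydrogen on C7, which points away from the chain as the ring opens. The forecaster expected that the E-alkene path would have the lower barrier. The forecaster reasoned that the branching of the chain would decide how wide the gap between the two barriers should be.

Unless something else is named, an energy here is an electronic energy at ωB97M-V/def2-TZVP on geometries from B3LYP-D3(BJ)/def2-SVP in the gas phase, and a barrier is counted from the reactant at its lowest located minimum. Now the two barriers: the blind forecast that the E-alkene path would have the lower barrier holds: the barrier in electronic energy above the reactant at its lowest located minimum at ωB97M-V/def2-TZVP//B3LYP-D3(BJ)/def2-SVP in the gas phase on the E-alkene path, 34.9 kcal/mol, is lower than that on the Z-alkene path, 40.7 kcal/mol. The blind forecast of 4.5 kcal/mol for the gap by which the E-alkene path would lie below the other, both barriers taken in electronic energy above the reactant at its lowest located minimum at ωB97M-V/def2-TZVP//B3LYP-D3(BJ)/def2-SVP in the gas phase, came out 1.3 kcal/mol too small, which counts as a hit. The E-alkene path is favoured over the Z-alkene path, of the paths computed, and the barrier in electronic energy above the reactant at its lowest located minimum at ωB97M-V/def2-TZVP//B3LYP-D3(BJ)/def2-SVP in the gas phase of the Z-alkene path lies 5.8 kcal/mol above that of the E-alkene path.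

Now leave the heights and look at the two transition states. The bond orders are of Wiberg's kind, in the IAO basis, at B3LYP-D3(BJ)/def2-SVP. How far apart are C6 and C2 at the saddle point? C6-C2 at the Z-alkene transition state, 2.19 Å, is longer than that bond at the E-alkene transition state, 2.14 Å. And how far has that bond travelled toward its product order? The share of its change in bond order that C6-C2 has made at the E-alkene transition state, 41%, and that at the Z-alkene transition state, 44%, are about the same. Where on the path do the two saddle points stand, then? The transition state is central in both paths.

What of the two products? The reaction energy in electronic energy between the separate, relaxed molecules of the two sides at ωB97M-V/def2-TZVP//B3LYP-D3(BJ)/def2-SVP in the gas phase on the E-alkene path, -10.9 kcal/mol, is lower than that on the Z-alkene path, -9.7 kcal/mol. A second pair of barriers comes from the calculation that supplied the geometries: the barrier in electronic energy above the reactant at its lowest located minimum at B3LYP-D3(BJ)/def2-SVP in the gas phase on the Z-alkene path, 37.9 kcal/mol, is higher than that on the E-alkene path, 32.6 kcal/mol.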